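`FC(F)(F)c1ccc([C@H:2]([CH2:9][CH:1]=[CH2:7])[CH:3]=[CH2:8])cc1`

I start with the ring of six reacting atoms. Going round it I meet C7, C1, C9, C2, C3 and C8, and then C7 again. The step as drawn is `FC(F)(F)c1ccc([C@H:2]([CH2:9][CH:1]=[CH2:7])[CH:3]=[CH2:8])cc1>>FC(F)(F)c1ccc(/[CH:2]=[CH:3]/[CH2:8][CH2:7][CH:1]=[CH2:9])cc1`.

The step drawn here, read from left to right, is a Cope rearrangement.

I read the left side. C7 and C1 share a double bond at one end of the chain. C3 and C8 share a double bond at the other end. C9 is a methylene carbon joined to C1 and C2. C2 is a stereocentre: it carries one hydrogen and a para-substituted benzene ring with a trifluoromethyl group. None of the benzene ring's atoms lies among the six.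

Now I read the changes. C7-C8 forms. That is the one new bond. C9-C2 breaks. That is the one bond lost. The double bonds move as well. C1-C9 rises to a double bond. C2-C3 rises to a double bond. C7-C1 drops to a single bond. C3-C8 drops to a single bond. On the right side the stereocentre is gone. C2 and C3 carry a trans double bond next to the benzene ring, and C9 stands as the terminal methylene carbon of the chain.

That settles the drawing. I need numbers now, so I fix what they mean. Unless the sentence names something else, read every energy as electronic energy at B3LYP-D3(BJ)/def2-SVP in the gas phase and every barrier as measured from the minimum at the reactant end of the path. By bond order is meant the Wiberg bond order in the IAO basis, by charge the IAO charge. The path runs in one stage.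

I walk the path from the reactant end, and I watch one pair of bonds. Which lengths and bond orders do C7-C8 and C9-C2 have on the climb? 24% into the stretch of the path in which the bonds change, the electronic energy at B3LYP-D3(BJ)/def2-SVP in the gas phase stands at 19.4 kcal/mol above the minimum at the reactant end of the path; C7-C8 is 2.44 Å long (bond order 0.13), C9-C2 is 1.84 Å long (0.76).

Next I want the top of the path. Where does the transition state lie? The transition state is reached at 49% of the stretch of the path in which the bonds change.

How far have C7-C8 and C9-C2 come there as a pair? Early or late is judged here by the bond orders: on average the two forming and breaking bonds have come 47% of their way at the transition state (early under 40%, late over 60%), which makes it central; the place on the way, in per cent of the stretch, is a second measure.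

How high is that saddle point? The climb comes out as a 27.2 kcal/mol barrier at B3LYP-D3(BJ)/def2-SVP in the gas phase, in electronic energy, above the minimum at the reactant end of the path. Beside it stands a 34.8 kcal/mol barrier at ωB97M-V/def2-TZVP//B3LYP-D3(BJ)/def2-SVP in the gas phase, in electronic energy, above the minimum at the reactant end of the path.

I note both numbers and walk on. What do C7-C8 and C9-C2 look like past the transition state? 74% into the stretch of the path in which the bonds change, the electronic energy at B3LYP-D3(BJ)/def2-SVP in the gas phase stands at 18.9 kcal/mol above the minimum at the reactant end of the path; C7-C8 is 1.90 Å long (bond order 0.74), C9-C2 is 2.36 Å long (0.16).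

At 74% of that stretch the path is not yet at its end: the energy there lies 25.1 kcal/mol above the minimum at the product end of the path. The calculation gives a -6.2 kcal/mol reaction energy at B3LYP-D3(BJ)/def2-SVP in the gas phase, in electronic energy, between the minima at the two ends of the path.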